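The ketene `O=[C:8]=[CH2:4]` has a methylene end, C4, with two hydrogens, doubly bonded to C8, which carries the oxygen; the alkyne `C[Si](C)(C)[C:5]#[CH:9]` bears a trimethylsilyl group on C5 and one hydrogen on C9; the product side holds the cyclobutenone `C[Si](C)(C)[C:5]1=[CH:9][CH2:4][C:8]1=O`. The step drawn here, read from left to right, is a [2+2] cycloaddition of a ketene with an alkyne to a cyclobutenone. Two bonds are new on the product side. C4-C9 forms between the methylene carbon of the ketene and the hydrogen-bearing carbon of the alkyne, and C8-C5 forms between the carbonyl carbon and the silicon-bearing carbon. C4-C8 drops to a single bond. C5-C9, a triple bond in the alkyne, is a double bond in the product. The product has a four-membered ring with one carbon-carbon double bond in it. C5 now carries the trimethylsilyl group beside the carbonyl carbon, and C9 its hydrogen beside the methylene group. Each reaction energy is taken between the separate, relaxed molecules of the two sides; the energies are electronic, in the gas phase; only the level of the energy changes: the geometries are those of B3LYP-D3(BJ)/def2-SVP. At B3LYP-D3(BJ)/def2-SVP this step's reaction energy is -35.7 kcal/mol; at ωB97M-V/def2-TZVP it is -31.4 kcal/mol; that is a shift of +4.3 kcal/mol. Over 76 counted steps of this class, the shift has a median of +2.2 kcal/mol, eight of ten from +0.3 kcal/mol to +3.5 kcal/mol; this step is among those counted and lies over that span. As to a further step of the class, its reaction energy at B3LYP-D3(BJ)/def2-SVP plus 2.2 kcal/mol stands for the one at ωB97M-V/def2-TZVP; the margin is 1.9 kcal/mol, that span's farthest reach from its median; such a margin covers the move from one level to the other and says nothing of the error left at the second. Applied to this step, the rule turns -35.7 kcal/mol into -33.5 kcal/mol (plus 2.2 kcal/mol); the value computed at ωB97M-V/def2-TZVP is -31.4 kcal/mol, 2.1 kcal/mol away, outside the margin.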